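In `O=c1o[cH:5][cH:8][cH:1][c:6]1C(F)(F)F` the six-membered ring holds one oxygen and a carbonyl carbon. C6 bears the trifluoromethyl group and stands next to the carbonyl carbon, while C5 carries a hydrogen and stands next to the ring oxygen. C5, C8, C1 and C6 form an unbroken chain of four ring carbons, and C5 and C6 are its two ends. The other way round the ring, the same two atoms are linked through the ring oxygen and the carbonyl carbon. In `COB(OC)[C:4]#[CH:9]` C4 bears the boron atom with its two methoxy groups, and C9 is the terminal carbon with its hydrogen.

The step as drawn is `O=c1o[cH:5][cH:8][cH:1][c:6]1C(F)(F)F.COB(OC)[C:4]#[CH:9]>>COB(OC)[C:4]1=[CH:9][C@H:5]2OC(=O)[C@:6]1(C(F)(F)F)[CH:1]=[CH:8]2`. As drawn, from left to right, this step is a Diels-Alder reaction of a 2-pyrone with an alkyne.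

Two bonds form, C6-C4 and C5-C9. C4-C9 is drawn as a triple bond in the reactant and as a double bond in the product. C1-C8 rises to a double bond, while C8-C5 and C6-C1 each drop to a single bond. The boron atom stays on C4 and the trifluoromethyl group stays on C6, which ends up bonded to four carbons. The drawn product `COB(OC)C1=C[C@@H]2C=C[C@@]1(C(F)(F)F)C(=O)O2` is a bridged bicycle with the ester group as one of its bridges.

By bond order is meant the Wiberg bond order in the IAO basis, by charge the IAO charge. For the path itself, what follows is electronic energy at B3LYP-D3(BJ)/def2-SVP in the gas phase wherever nothing else is named, with each barrier counted from the complex of the two partners. The atoms to watch are C4 with C6 and C5 with C9, and in the calculation at 3% of the stretch of the path in which the bonds change the electronic energy at B3LYP-D3(BJ)/def2-SVP in the gas phase is 11.9 kcal/mol above the complex of the two partners, with C6-C4 at 2.82 Å (bond order 0.04), C5-C9 at 2.46 Å (0.08).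

Where does the transition state lie? The transition state lies at 33% of the stretch of the path in which the bonds change.

How high does the path stand there? The calculation finds a barrier in electronic energy above the complex of the two partners at B3LYP-D3(BJ)/def2-SVP in the gas phase that comes to 23.3 kcal/mol, and right beside it stands a barrier in electronic energy above the complex of the two partners at ωB97M-V/def2-TZVP//B3LYP-D3(BJ)/def2-SVP in the gas phase that comes to 26.9 kcal/mol.

How far have the bond changes come at that point? Judged by how far the bond changes have come at the transition state, 36% on average (under 40% early, over 60% late), the transition state is early; the per cent of the stretch says where it lies on the way, which is another measure.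

Do the two new bonds change together or one after the other? Along the path C6-C4 lags behind C5-C9. C5-C9 is half changed at 34% of the stretch of the path in which the bonds change, and C6-C4 is half changed at 57% of that stretch. The path has a single stage.

Back to the atom pairs C4 with C6 and C5 with C9: at 74% of the stretch of the path in which the bonds change the electronic energy at B3LYP-D3(BJ)/def2-SVP in the gas phase is 6.4 kcal/mol above the complex of the two partners, with C6-C4 at 2.08 Å (bond order 0.65), C5-C9 at 1.56 Å (0.92). At 74% of that stretch the path is not yet at its end: the energy there lies 28.8 kcal/mol above the minimum at the product end of the path. The step has a reaction energy in electronic energy between the minima at the two ends of the path at B3LYP-D3(BJ)/def2-SVP in the gas phase that comes to -22.4 kcal/mol.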